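What can be read off the drawing alone? The reactant `[CH2:2]1[CH2:6][CH2:3][CH2:9][CH2:4]1` is a saturated five-membered ring of carbon atoms. Each ring carbon bears only hydrogen atoms; no heteroatom and no multiple bond sits on or next to any reacting atom. The products are `[CH2:3]=[CH2:9]` and `[CH3:4][CH:2]=[CH2:6]`.

Which bonds have to change? C3-C6 breaks and C4-C9 breaks, so the two-carbon unit made of C3 and C9 is cut out of the ring. C2-H2 breaks and C4-H2 forms, so C4 becomes a methyl carbon. C6-C2 rises to a double bond, and C3-C9 rises to a double bond. The reacting atoms form a ring of six at the saddle point: H2, C2, C6, C3, C9 and C4.

What would one expect before any number is known? The forecaster reasoned that every bond involved is a strong sigma bond, so that the reorganisation would have to be paid for with no unsaturation at hand to help. It reasoned that two carbon-carbon bonds and one bond from carbon to hydrogen would be given up at once, and that the new bonds would repay only part of this. The forecaster held that no group on the reacting carbons could stabilise developing charge or radical character. On the geometry, the forecaster expected the opening of the ring to be the more advanced event, with C4-C9 stretched past the middle of its change. The new bond from H2 to C4 was expected to be still clearly stretched beyond its normal length.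

How long are the four bonds at the saddle point? For the two bonds to hydrogen the calculation gives this comparison: C4-H2 at the transition state, 1.44 Å, is longer than C2-H2, 1.26 Å. As reference, the calculation gives a C2-H2 distance of 1.10 Å in the reactant as the data set optimised it. For the two ring bonds, C4-C9 at the transition state, 2.44 Å, is longer than C3-C6, 2.40 Å. The calculation gives a C4-C9 distance of 1.54 Å in the reactant as the data set optimised it and a C3-C6 distance of 1.55 Å. On the new bond to hydrogen, the blind forecast of 1.45 Å for C4-H2 at the transition state came out 0.01 Å too long, which counts as a hit. On the ring bond, the forecast of 2.15 Å for C4-C9 came out 0.29 Å too short.

A length alone leaves open how much of a bond is left, and a second yardstick is needed: the bond orders are of Wiberg's kind, in the IAO basis and the charges are IAO charges, at B3LYP-D3(BJ)/def2-SVP on the data set's geometries. The calculation finds that C4-C9 has made 72% of its change in bond order at the transition state, and that C3-C6 has made 71% of its change in bond order. For the hydrogen, C4-H2 has made 39% of its change in bond order, and C2-H2 has made 47% of its change in bond order. On the two bonds that were compared blind: the blind forecast that C4-C9 would be further along than C4-H2 at the transition state holds: at the transition state, C4-C9 is further along than C4-H2. How even is the whole? The calculation gives a synchronicity of 0.83 at the transition state, and on average the four forming and breaking bonds stand at 57% of their change in bond order at the transition state. Where does the saddle point stand between the two sides? By the calculation, the transition state is central.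

Does charge build up on the hydrogen? The calculation gives 0.12 e on H2 in the reactant as the data set optimised it and 0.22 e on H2 at the transition state.

Only now the energies, and what has to be known is their convention: barriers are counted from the reactant as the data set optimised it; unless something else is named they are given in enthalpy, in the gas phase, at B97-D3/def2-mSVP. The energies at B97-D3/def2-mSVP are those of the data set of Grambow, Pattanaik and Green; the set checked that the motion of the imaginary mode fits the bonds that change and reports no path followed down from the saddle point; bond orders, charges and any energy named at B3LYP-D3(BJ)/def2-SVP are ours, on the data set's geometries. How high is the climb? The calculation gives a barrier of 96.3 kcal/mol in enthalpy at B97-D3/def2-mSVP in the gas phase (above the reactant as the data set optimised it). Against this, the blind forecast of 85.0 kcal/mol for the barrier in enthalpy at B97-D3/def2-mSVP in the gas phase (above the reactant as the data set optimised it) came out 11.3 kcal/mol too low. How do the two sides compare? The calculation gives a reaction energy of 32.4 kcal/mol in enthalpy at B97-D3/def2-mSVP in the gas phase (between the two sides as the data set optimised them). For the way back, the calculation gives a reverse barrier of 63.9 kcal/mol in enthalpy at B97-D3/def2-mSVP in the gas phase (above the products as the data set optimised them together, as one complex).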